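What a forecaster had in hand for this step was limited: the structures, the bonds that change, the level, the medium and what was asked. It saw no number of the calculation, neither an energy nor a length nor an orbital.

The step as drawn is `COC/[CH:8]=[S+:6]/[O-:5].FC(F)(F)[C:1]#[C:9]C(F)(F)F>>COC[C@H:8]1[S:6][O:5][C:9](C(F)(F)F)=[C:1]1C(F)(F)F`. The step drawn here, read from left to right, is a 1,3-dipolar cycloaddition of a sulfine (a thiocarbonyl oxide) to an alkyne. Partner A is `COC/[CH:8]=[S+:6]/[O-:5]`, which bears O5, S6 and C8, and partner B is `FC(F)(F)[C:1]#[C:9]C(F)(F)F`, which bears C1 and C9. In partner A, C8 carries one hydrogen and a methoxymethyl group and is doubly bonded to S6. S6 bears a formal positive charge, and O5, singly bonded to S6, bears a formal negative charge. In partner B, C1 and C9 are joined by a triple bond, and each of them carries a trifluoromethyl group. The product is a five-membered ring of C8, S6, O5, C9 and C1 in that sequence, with the methoxymethyl group still on C8. Two bonds form, C8-C1 and O5-C9. C8-S6 drops to a single bond, and C1-C9, a triple bond on the left, is a double bond in the ring.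

The forecaster reasoned that the two trifluoromethyl groups would lower the empty orbital of the alkyne. It reasoned that donation from the filled orbital of partner A into that empty orbital should govern the step. The forecaster expected the largest lobe of that filled orbital on C8, so the C8-C1 distance should be the shorter of the two forming distances. It judged partner B strongly activated and partner A fairly reactive. It expected a pi bond and a dipole to give way to two sigma bonds with a release of energy, and it concluded that the transition state should be early. It guessed a figure for each forming distance and for the barrier in enthalpy.

The calculation finds that the path has a single stage. The optimised saddle point has C8-C1 measuring 2.41 Å at the transition state; the forecast of 2.25 Å for C8-C1 came out 0.16 Å too short. The oxygen end of the ring shows O5-C9 measuring 2.00 Å. The forecast of 2.40 Å for O5-C9 came out 0.40 Å too long. The guess that C8-C1 would be the shorter of the two forming distances did not hold. The closed ring has C8-C1 measuring 1.52 Å at the product end of the path and O5-C9 measuring 1.34 Å.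

Lengths give one view of the saddle point, and the electrons give another. The bond orders are of Wiberg's kind, in the IAO basis and the charges are IAO charges, at B3LYP-D3(BJ)/def2-SVP. The two forming bonds carry a bond order of 0.25 for C8-C1 at the transition state and a bond order of 0.34 for O5-C9. The three bonds present from the start carry a bond order of 2.42 for C1-C9, a bond order of 1.43 for C8-S6 and a bond order of 1.14 for S6-O5. Set against the whole path, C8-C1 has made 25% of its change in bond order, and O5-C9 has made 29% of its change in bond order. At the transition state, O5-C9 and C8-C1 are about equally far along. On average the two forming bonds stand at 27% of their change in bond order at the transition state. The blind forecast that the transition state would be early holds: this is an early transition state.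

Between the partners, partner A has given up 0.14 e of charge at the transition state, and partner B has taken up 0.14 e of charge at the transition state. O5 carries -0.79 e on O5 at the reactant end of the path and then -0.66 e on O5 at the transition state. C1 carries -0.07 e on C1 at the reactant end of the path and then -0.16 e on C1 at the transition state.

The energies come next. Energies are given in enthalpy at ωB97M-V/def2-TZVP//B3LYP-D3(BJ)/def2-SVP in the gas phase, unless something else is named, and a barrier is counted from the separated molecules. Partner A has the HOMO of partner A at -6.8 eV at B3LYP-D3(BJ)/def2-SVP and the LUMO of partner A at -2.1 eV at B3LYP-D3(BJ)/def2-SVP. Partner B has the HOMO of partner B at -9.6 eV at B3LYP-D3(BJ)/def2-SVP and the LUMO of partner B at -1.3 eV at B3LYP-D3(BJ)/def2-SVP. The gap from the HOMO of partner A to the LUMO of partner B at B3LYP-D3(BJ)/def2-SVP, 5.5 eV, is smaller than the gap from the HOMO of partner B to the LUMO of partner A at B3LYP-D3(BJ)/def2-SVP, 7.5 eV. Reaching the saddle point has a cost in each partner: the electronic distortion energy of partner A at B3LYP-D3(BJ)/def2-SVP in the gas phase, 8.9 kcal/mol, is smaller than that of partner B, 12.3 kcal/mol. Against this stands an electronic interaction energy of -20.0 kcal/mol between the two distorted partners at the transition state at B3LYP-D3(BJ)/def2-SVP in the gas phase.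

The finished step comes with a -58.3 kcal/mol reaction energy in enthalpy between the separate, relaxed molecules of the two sides at ωB97M-V/def2-TZVP//B3LYP-D3(BJ)/def2-SVP in the gas phase. The height of the saddle point is the question left. With the saddle point and the minima on both sides kept as optimised at B3LYP-D3(BJ)/def2-SVP, the barrier in enthalpy above the separated molecules in the gas phase comes to 11.3 kcal/mol at B3LYP/6-31G(d), 4.3 kcal/mol at M06-2X/6-31G(d) and 12.8 kcal/mol at ωB97M-V/def2-TZVP. The blind forecast of 16.0 kcal/mol for the barrier in enthalpy above the separated molecules at ωB97M-V/def2-TZVP//B3LYP-D3(BJ)/def2-SVP in the gas phase came out 3.2 kcal/mol too high.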